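On the left of `C[S@@:4]([CH2:7][CH3:1])=[N:9]S(=O)(=O)c1ncco1>>[CH2:1]=[CH2:7].C[S:4][NH:9]S(=O)(=O)c1ncco1`, sulfur S4 carries three groups: a methyl group, an ethyl group bound through C7, and N9 by a double bond. N9 carries a sulfonyl group, and the sulfur of that group is bound to an oxazole ring at the carbon between the ring oxygen and the ring nitrogen. As drawn, from left to right, this step is a syn elimination of a sulfilimine over five centres, the nitrogen taking the beta hydrogen, giving an alkene and a sulfenamide.

The ethyl group is the part taken apart. C7 is its methylene carbon, the one on S4, and it bears two hydrogens. C1 is its methyl end, with three hydrogens, and H1 is one of them. N9 bears no hydrogen in the reactant, and neither S4 nor N9 has a formal charge as drawn. The H1-C1 bond breaks and the H1-N9 bond forms. The C7-S4 bond breaks in the same step, and the ethyl group comes away from sulfur. C1-C7 rises to a double bond, giving ethylene, `[CH2:1]=[CH2:7]`. In the other product, `C[S:4][NH:9]S(=O)(=O)c1ncco1`, S4 bears its methyl group and a single bond to N9, and N9 now bears the former H1 beside the sulfonyl group.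

In this class one molecule passes through the saddle point; level, geometries and harmonic frequencies: B3LYP-D3(BJ)/def2-SVP; an ideal gas, 298.15 K, 1 atm; barriers count from the reactant at its lowest located minimum. A Gibbs free energy of activation adds to the electronic barrier the changes in zero-point energy, thermal enthalpy and, times minus the temperature, entropy. In electronic energy the barrier is 25.1 kcal/mol, in free energy 21.5 kcal/mol: this step's correction comes to -3.6 kcal/mol. Four in five corrections among 95 counted steps of this class fall between -4.2 kcal/mol and -3.1 kcal/mol; the median is -3.6 kcal/mol; the step told here lies inside that range. Expect a further step's barrier in free energy to be its electronic barrier less 3.6 kcal/mol, with a margin of 0.6 kcal/mol, as in at least four of five counted steps of the class. Here: 21.5 kcal/mol with the median correction, 21.5 kcal/mol by the calculation: 0.0 kcal/mol apart, inside the margin. This step's electronic barrier is better taken from ωB97M-V/def2-TZVP, which on the same geometries gives 36.0 kcal/mol.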